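Two bonds have to be made in `CN(C)C(=O)[CH:3]=[N+:7]=[N-:4].C[C:5]([N+](=O)[O-])=[CH2:9]>>CN(C)C(=O)[C@@H:3]1[N:7]=[N:4][CH2:9][C@@:5]1(C)[N+](=O)[O-]`, C3-C5 and N4-C9, and none has to be broken outright. C3-N7 drops to a single bond, and C5-C9 drops to a single bond as well. N7-N4 is drawn as a double bond on both sides of the arrow. Every atom of the two reactants stands in the product, so the reaction as drawn is a cycloaddition.

Start from the diazo compound. C3 carries one hydrogen and the dimethylamide group and is joined to N7; N7 bears a formal positive charge, and N4, at the end of the chain, bears a formal negative one. In the alkene, C5 carries the methyl group and the nitro group, and C9 is the methylene end of the carbon-carbon double bond. The new bonds join the two ends of the three-atom chain C3, N7, N4 to the two alkene carbons: C3 is linked to C5, the carbon that bears the nitro group, and N4 is linked to C9.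

In the product as drawn, a five-membered ring closes through C3, N7, N4, C9 and C5. N7 and N4 bear no formal charge there, and the nitro group has the same formal charges as in the reactant. C3 and C5 are stereocentres of the product: C3 bears hydrogen, the dimethylamide group, N7 and C5, and C5 bears the methyl group, the nitro group, C3 and C9. At the saddle point the reacting atoms form a ring of five atoms, with the amide carbonyl group s-cis to the C3-N7 bond.

No structure was relaxed in a solvent: each number there rests on single points at the gas-phase geometries and is set against the gas phase; energies are electronic, at B3LYP-D3(BJ)/def2-SVP, the barrier counted from the complex of the two partners; 0.5 kcal/mol or less counts as about the same. The calculation gives this step a barrier of 21.5 kcal/mol in the gas phase. In the conductor-like model acetonitrile lowers the barrier by 1.6 kcal/mol and toluene lowers it by 0.9 kcal/mol. In SMD acetonitrile lowers the barrier by 2.1 kcal/mol and toluene lowers it by 1.2 kcal/mol. For each solvent the two continuum models, the conductor-like one and SMD, give barriers within 0.5 kcal/mol of each other. The charges are IAO charges. The labelled atoms are C3, N7 and N4 of the diazo compound and C5 and C9 of the alkene; at them C3-C5 and N4-C9 form, C3-N7 and C5-C9 each drop to a single bond, and N7-N4 is the bond drawn double on both sides. The labelled atoms bear 0.34 e less charge, whatever its sign, at the transition state than at the reactant end of the path. Take 100 steps computed alike whose labelled atoms bear over 0.10 e less charge, signs aside, at the transition state: acetonitrile in the conductor-like model lowers the barrier in 31 of them, leaves it about the same in 35 and raises it in 34; this step is among the 31 with the lower barrier; in SMD acetonitrile lowers this step's barrier.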